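`COC(=O)[N:6]=[N+:1]=[N-:8].CO[CH:4]=[CH2:2]`

Let us start with what sits where on the board. The ester group sits on N6 of `COC(=O)[N:6]=[N+:1]=[N-:8]`, with N8 standing free at the other end of the chain, and the methoxy group sits on C4 of `CO[CH:4]=[CH2:2]`, with C2 as a bare methylene end. The whole step, written out, is `COC(=O)[N:6]=[N+:1]=[N-:8].CO[CH:4]=[CH2:2]>>COC(=O)[N:6]1[N:1]=[N:8][C@@H:4](OC)[CH2:2]1`. Two bonds form, N6-C2 and N8-C4, and they close a five-membered ring holding N6, N1, N8, C4 and C2. The step drawn here, read from left to right, is a 1,3-dipolar cycloaddition of an azide to an alkene.

Now we go through how a forecaster reasoned from these drawings alone. The forecaster reasoned that the ester group would pull electron density out of the azide and that the methoxy group would push density into the alkene. It concluded that this electronic match should bring the barrier below that of an unactivated pair. The forecaster thought that C2 would be the nucleophilic end, since the oxygen lone pair should build its largest filled-orbital coefficient there. It reasoned that the pairing drawn here would put that carbon on the less electrophilic nitrogen, and that this should cost some energy against the other pairing. For the overall energy, the forecaster reasoned that two new sigma bonds to carbon would replace two pi bonds, and that one of those pi bonds would be a weak one between nitrogens. It concluded that the step should run clearly downhill.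

We turn to the energies. The setting, unless another is named: electronic energy, ωB97M-V/def2-TZVP//B3LYP-D3(BJ)/def2-SVP, the gas phase, with a barrier measured from the separated molecules. The saddle point stands at a barrier of 25.3 kcal/mol at ωB97M-V/def2-TZVP//B3LYP-D3(BJ)/def2-SVP in the gas phase, in electronic energy, above the separated molecules. The blind forecast of 21.0 kcal/mol for the barrier in electronic energy above the separated molecules at ωB97M-V/def2-TZVP//B3LYP-D3(BJ)/def2-SVP in the gas phase came out 4.3 kcal/mol too low.

Let us keep the geometries and change only the level: the barrier in electronic energy above the separated molecules in the gas phase, always with the saddle point and the minima on both sides as optimised at B3LYP-D3(BJ)/def2-SVP, comes to 17.4 kcal/mol at B3LYP-D3(BJ)/def2-SVP, 20.9 kcal/mol at B3LYP/6-31G(d), 21.0 kcal/mol at PBE0-D3(BJ)/def2-TZVP, 26.6 kcal/mol at ωB97X-D/def2-TZVP and 25.3 kcal/mol at ωB97M-V/def2-TZVP. We take the shifts one at a time. With B3LYP-D3(BJ)/def2-SVP as the reference, B3LYP/6-31G(d)//B3LYP-D3(BJ)/def2-SVP gives a barrier, counted from the separated molecules, that is 3.5 kcal/mol higher, in electronic energy in the gas phase. Next on the board, with B3LYP-D3(BJ)/def2-SVP as the reference, PBE0-D3(BJ)/def2-TZVP//B3LYP-D3(BJ)/def2-SVP gives a barrier, counted from the separated molecules, that is 3.6 kcal/mol higher, in electronic energy in the gas phase. The remaining entry reads across in the same way: with B3LYP-D3(BJ)/def2-SVP as the reference, ωB97X-D/def2-TZVP//B3LYP-D3(BJ)/def2-SVP gives a barrier, counted from the separated molecules, that is 9.2 kcal/mol higher, in electronic energy in the gas phase.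

Where does the step lead? The path has a -20.0 kcal/mol reaction energy at B3LYP-D3(BJ)/def2-SVP in the gas phase, in electronic energy, between the minima at the two ends of the path. It also has a -24.4 kcal/mol reaction energy at ωB97M-V/def2-TZVP//B3LYP-D3(BJ)/def2-SVP in the gas phase, in electronic energy, between the minima at the two ends of the path. The step has a -29.2 kcal/mol reaction energy at ωB97M-V/def2-TZVP//B3LYP-D3(BJ)/def2-SVP in the gas phase, in electronic energy, between the separate, relaxed molecules of the two sides. The blind forecast of -31.0 kcal/mol for the reaction energy in electronic energy between the separate, relaxed molecules of the two sides at ωB97M-V/def2-TZVP//B3LYP-D3(BJ)/def2-SVP in the gas phase came out 1.8 kcal/mol too low, which counts as a hit.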